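`C/[N:1]=[CH:9]/[C:3]([N+](=O)[O-])=[CH:4]\[O:8][C:7](C)=O>>C[N:1](/[CH:9]=[C:3](/[N+](=O)[O-])[CH:4]=[O:8])[C:7](C)=O`

`CC(=O)[C:3](/[CH:9]=[N:1]/C)=[CH:4]/[O:8][C:7](C)=O>>CC(=O)/[C:3](=[CH:9]/[N:1](C)[C:7](C)=O)[CH:4]=[O:8]`

Read from left to right, both reactions drawn here are of one class: each is a 1,5-shift of an acyl group from oxygen to nitrogen.

The nitro member and the acetyl member run along the same chain of five atoms, from N1 through C9, C3 and C4 to O8, and both carry the same acyl group, built on C7, with its methyl group and its carbonyl oxygen. In each, the reactant is an imine and an enol ester in one molecule: N1 bears a methyl group and is double-bonded to C9, C9 is attached to C3, C3 is double-bonded to C4, and C4 carries O8, which holds the acyl group. N1-C7 forms and O8-C7 breaks. Along the chain, N1-C9 drops to a single bond, C9-C3 rises to a double bond, C3-C4 drops to a single bond and C4-O8 rises to a double bond. The one group that is changed stands on C3: a nitro group in the nitro member, an acetyl group in the acetyl member. C3 neither gains nor loses a neighbour; it is the middle atom of the chain, two bonds from N1 and two bonds from O8. Each product is an amide at N1, with the methyl group and the acyl group on that nitrogen, joined through C9 to C3, and C4 with O8 is an aldehyde group.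

A gap is called only where it is larger than 1.0 kcal/mol; each structure is optimised at B3LYP-D3(BJ)/def2-SVP, and the harmonic frequencies are computed on it at the same level; all barriers here come from one level, B3LYP-D3(BJ)/def2-SVP, in the gas phase; the zero of both barriers is the reactant at its lowest located minimum; 298.15 K and 1 atm, ideal gas, are the conditions of the free energies.

The nitro member comes to a barrier of 5.0 kcal/mol in electronic energy, the acetyl member to one of 7.6 kcal/mol; the gap is 2.6 kcal/mol, and the lower barrier is the nitro member's.

In free energy one finds a barrier of 6.4 kcal/mol for the nitro member and of 10.0 kcal/mol for the acetyl member; the gap is 3.6 kcal/mol, and the lower barrier is the nitro member's.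

Between electronic energy and free energy the two barriers move by +1.4 kcal/mol (the nitro member) and +2.4 kcal/mol (the acetyl member); with its sign, as the acetyl member's barrier less the nitro member's, the gap reads +2.6 kcal/mol and then +3.6 kcal/mol: a move of 1.0 kcal/mol.

For the 171 pairs counted in this class, which 150 reactions make up, 2.2 kcal/mol is the median size of a barrier's move and 0.4 kcal/mol that of a gap's; eight of ten gaps move by 1.0 kcal/mol or less; of the 104 pairs whose gap is called in electronic energy, the order in free energy is the same in 93, the reverse in none and too close to call in 11; the count takes in this pair too.

When a further pair of the class is taken up, carry the gap over from electronic energy to free energy unchanged and allow 1.0 kcal/mol, which covers eight cases of ten; the barriers themselves move at least twice as far: 2.2 kcal/mol in the median against 0.4 kcal/mol; the 1.0 kcal/mol comes from the spread of the gaps' moves and says nothing of the error of the harmonic treatment.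

This pair's gap moves by 1.0 kcal/mol, within the allowance of 1.0 kcal/mol; the nitro member has the lower barrier in electronic energy and in free energy alike: the order holds.

How often such an estimate holds was counted on some computed cases of the class; for further cases it may hold less often.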